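Take the structures as drawn, and you can see who sits where: `c1nc2ccccc2cc1CN[C@H](CO)Cn1c(=O)c(Cl)c(c[n:9]1)Cl.[CH3:6][Cl:2]>>c1c2c(ncc(CN[C@@H](Cn3[n+:9](cc(Cl)c(c3=O)Cl)[CH3:6])CO)c2)ccc1.[Cl-:2]`. What stands next to N9? On one side you find a ring carbon bearing a hydrogen, on the other the second ring nitrogen, and that nitrogen carries the side chain with its hydroxy group and secondary amine. Beside it stands the carbonyl carbon of the six-membered ring, and the two remaining ring carbons carry one chlorine each. And C6? It bears three hydrogens and Cl2. Which bonds have to change? Two of them: N9-C6 forms and C6-Cl2 breaks. As drawn, the step is an SN2 attack on an alkyl halide by a pyridine-type ring nitrogen.

Now reason from the drawing alone: what would you expect of this step? The forecaster reasoned that two neutral molecules would become an ion pair, and that only attraction within that pair would pay for the charge separation. It reasoned that the two chlorines and the carbonyl group would make N9 a poor nucleophile. That weak donation should push the transition state late, with the carbon-chlorine bond strongly stretched and the new bond still long. The forecaster thought the hydroxy group and the amine hydrogen of the side chain might stabilise the departing chloride and offset part of the cost. It reasoned that joining two molecules would add a further cost in free energy.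

Now turn to the saddle point itself. Wiberg bond orders and charges are those of GFN2-xTB. Here you meet 1.89 Å for N9-C6 and 2.39 Å for C6-Cl2 at the saddle point. For the outer pictures, the calculation returns a C6-Cl2 length of 1.79 Å at the path's reactant end and an N9-C6 distance of 1.48 Å at the product end. Take the forming bond: the blind forecast of 1.95 Å for N9-C6 in the transition structure ended up 0.06 Å too long. The guess of 2.42 Å for C6-Cl2 turned out 0.03 Å too long. What do the bond orders say? The optimised structure has an N9-C6 bond order of 0.42 and a C6-Cl2 bond order of 0.48. What angle do the three reacting atoms make? You read an angle N9-C6-Cl2 of 170° at the transition state. Which partner gives electrons here? The substrate has given up charge at the saddle point, and the chloromethane has taken up charge at the saddle point.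

That leaves the question you have been waiting for: how high is this step? Gas-phase free energy (298 K and 1 atm, Grimme's treatment of low modes) is meant, counted from the separate molecules, where nothing else is named. The source of the coordinates and energies is a neural network potential named OrbMol v2. The computed climb comes out as a 50.9 kcal/mol barrier. The blind forecast of 41.0 kcal/mol for the barrier lay 9.9 kcal/mol too low. A single starting conformer underlies the barrier. The potential aims to copy ωB97M-V/def2-TZVPD.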